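As drawn, `CC[B:5](CC)[CH2:9][C:1](c1ccoc1)=[O:7]>>CC[B:5](CC)[O:7][C:1](c1ccoc1)=[CH2:9]` puts boron B5, with its two ethyl groups, on the methylene carbon C9, and C9 on C1, which carries O7 as a carbonyl oxygen and also the 3-furyl ring. That ring has five members, one of them an oxygen. The partner `CC[B:5](CC)[CH2:9][C:1](=[O:7])C(F)(F)F` differs in one place: a trifluoromethyl group stands on C1 where the ring stood. What has to be settled at the outset is which bonds are in play. B5-O7 forms and B5-C9 breaks, while C9-C1 rises to a double bond and C1-O7 drops to a single bond. The varied group sits on C1, an atom joined directly to O7 and to C9, the two atoms that exchange boron.

What should a group in that position do to the step? The forecaster reasoned that breaking B5-C9 would be the main cost and that a 3-furyl ring would do little for it. It expected the trifluoromethyl group to stabilise the negative charge on the C9-C1-O7 unit as boron left C9. The forecaster judged that the reduced basicity of O7 would be the smaller effect. The forecaster concluded that the trifluoromethyl member would have the lower barrier and put a figure on the gap.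

Unless something else is named, an energy here is an electronic energy at ωB97M-V/def2-TZVP on geometries from B3LYP-D3(BJ)/def2-SVP in the gas phase and a barrier is counted from the reactant at its lowest located minimum. The blind forecast that the trifluoromethyl member would have the lower barrier does not hold: the barrier in electronic energy above the reactant at its lowest located minimum at ωB97M-V/def2-TZVP//B3LYP-D3(BJ)/def2-SVP in the gas phase for the trifluoromethyl member, 13.9 kcal/mol, is higher than that for the 3-furyl member, 7.6 kcal/mol. In the calculation, the barrier in electronic energy above the reactant at its lowest located minimum at ωB97M-V/def2-TZVP//B3LYP-D3(BJ)/def2-SVP in the gas phase of the trifluoromethyl member lies 6.3 kcal/mol above that of the 3-furyl member. On the size of that gap, the blind forecast of 3.0 kcal/mol for the gap by which the trifluoromethyl member would lie below the other, both barriers taken in electronic energy above the reactant at its lowest located minimum at ωB97M-V/def2-TZVP//B3LYP-D3(BJ)/def2-SVP in the gas phase, came out 9.3 kcal/mol too large.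

A barrier alone says nothing about the structure at the top, so each saddle point has to be examined bond by bond. Bond orders will be wanted there, and bond orders are Wiberg bond orders in the IAO basis, at B3LYP-D3(BJ)/def2-SVP. What, then, of the new bond to oxygen? B5-O7 at the transition state of the trifluoromethyl member, 1.63 Å, is longer than that bond at the transition state of the 3-furyl member, 1.55 Å. How far has it come? The share of its change in bond order that B5-O7 has made at the transition state of the 3-furyl member, 60%, and that at the transition state of the trifluoromethyl member, 55%, are about the same.

The bond that breaks is the next thing to check. B5-C9 at the transition state of the trifluoromethyl member, 1.83 Å, is shorter than that bond at the transition state of the 3-furyl member, 1.91 Å. And its progress? The share of its change in bond order that B5-C9 has made at the transition state of the trifluoromethyl member, 36%, is smaller than that at the transition state of the 3-furyl member, 45%.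

How do the two bonds stand against each other within one structure? At the transition state of the 3-furyl member, B5-O7 is further along than B5-C9, and at the transition state of the trifluoromethyl member, B5-C9 is less advanced than B5-O7. Where on the path do these structures lie? The transition state is central in both members.

Where does the step end? The reaction energy in electronic energy between the reactant and the product, each at its lowest located minimum at ωB97M-V/def2-TZVP//B3LYP-D3(BJ)/def2-SVP in the gas phase for the trifluoromethyl member, -18.4 kcal/mol, is lower than that for the 3-furyl member, -15.8 kcal/mol.

One further question concerns the energies from the method that supplied the geometries. There, the barrier in electronic energy above the reactant at its lowest located minimum at B3LYP-D3(BJ)/def2-SVP in the gas phase for the 3-furyl member, 8.2 kcal/mol, is lower than that for the trifluoromethyl member, 15.1 kcal/mol.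

Does the B5-C9 distance at the transition state go with the barrier here?

In this pair the lower barrier in electronic energy above the reactant at its lowest located minimum at ωB97M-V/def2-TZVP//B3LYP-D3(BJ)/def2-SVP in the gas phase goes with the longer B5-C9 distance at the transition state.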